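Take the bonds that have to be made and broken in `CC(C)(C)c1ccc[c:4]([C:7](=O)[N:8]=[N+:9]=[N-:6])c1>>CC(C)(C)c1ccc[c:4]([N:8]=[C:7]=O)c1.[N:9]#[N:6]`: C4-N8 forms, C4-C7 breaks and N8-N9 breaks. Count them with me: one new bond, two lost. Now read the left side, starting from the ring. You have a six-membered carbon ring with a tert-butyl group on one carbon and, meta to it, the ring carbon C4. C4 carries the carbonyl carbon C7. C7 holds its oxygen and the azide chain N8, N9, N6, and N8 is the nitrogen joined to C7.

Turn to the right side. What has become of C4? It is still in the ring, and its neighbour outside the ring is now N8, where it was C7. Look at the left side again: C4 was joined to C7, C7 was joined to N8, and the new bond spans that pair. So the ring carbon has changed partner, from one atom to the atom next door.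

What happens at N8? It parts from N9 and stays on C7. C7-N8 rises to a double bond, and C7 now stands between N8 and the oxygen in the isocyanate group. And the other two nitrogens? N9 and N6 depart as dinitrogen, and N9-N6, drawn double in the azide, becomes the triple bond of that molecule.

What stays put? The tert-butyl group, the rest of the ring and the oxygen on C7 keep their bonds as drawn. You start with one molecule and finish with two, and every atom of the left side reappears on the right. Of the five bonds that change, three end at N8, so N8 is the atom to watch. How high is the pass between these two ends?

No structure was relaxed in a solvent: each number there rests on single points at the gas-phase geometries and is set against the gas phase; energies are electronic, at B3LYP-D3(BJ)/def2-SVP, the barrier counted from the minimum at the reactant end of the path; 0.5 kcal/mol or less counts as about the same. The calculation finds a barrier of 40.9 kcal/mol in the gas phase for this step. In acetonitrile the conductor-like model lowers the barrier by 2.4 kcal/mol and SMD lowers it by 1.8 kcal/mol. In toluene the conductor-like model lowers the barrier by 1.3 kcal/mol and SMD lowers it by 0.7 kcal/mol. Acetonitrile leaves the barrier 1.1 kcal/mol below where toluene leaves it, both in the conductor-like model. The charges are IAO charges. The labelled atoms are the ring carbon C4, the carbonyl carbon C7 and the three azide nitrogens N8, N9 and N6; at them C4-N8 forms, C4-C7 and N8-N9 break, C7-N8 rises to a double bond and N9-N6 becomes a triple bond. At the transition state the labelled atoms bear 0.39 e less charge, signs aside, than at the reactant end of the path. Of every 100 steps computed alike whose labelled atoms bear over 0.10 e less charge, signs aside, at the transition state, acetonitrile in the conductor-like model lowers the barrier in 31, leaves it about the same in 35 and raises it in 34: this step is one of the 31 with the lower barrier; in SMD acetonitrile lowers this step's barrier. This step's gas-phase barrier is better taken from ωB97M-V/def2-TZVP, which on the same geometries gives 31.7 kcal/mol.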